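A chlorine atom on one terminal carbon and a phenyl ring on the carbon next to the other terminal carbon mark the open chain in the reaction `Cl/[CH:10]=[CH:5]/[CH:3]=[CH:6]\[CH:1]=[C:7](\c1ccccc1)[CH3:8]>>Cl[CH2:10]/[CH:5]=[CH:3]\[CH:6]=[CH:1]/[C:7](c1ccccc1)=[CH2:8]`. The step drawn here, read from left to right, is a [1,7]-sigmatropic hydrogen shift. The reactant `[CH3:8]\[C:7](=[CH:1]/[CH:6]=[CH:3]\[CH:5]=[CH:10]\Cl)c1ccccc1` is a conjugated triene on a chain of seven carbons, running C8, C7, C1, C6, C3, C5, C10. Its three double bonds are C7-C1, C6-C3 and C5-C10. C8 is a methyl carbon that carries H8 and two other hydrogens, and it is bonded to C7, which bears the phenyl ring and no hydrogen. At the opposite end of the chain, C10 bears the chlorine atom and one hydrogen, and C1, C6, C3 and C5 each carry one hydrogen. As drawn, C6 and C8 stand cis across C7-C1, C5 and C1 stand cis across C6-C3, and the chlorine atom and C3 stand trans across C5-C10. The atom that changes its partner is H8: the H8-C8 bond breaks and the H8-C10 bond forms. In the same step, C8-C7, C1-C6 and C3-C5 each rise to a double bond, while C7-C1, C6-C3 and C5-C10 each drop to a single bond. In the product `[CH2:8]=[C:7](/[CH:1]=[CH:6]\[CH:3]=[CH:5]/[CH2:10]Cl)c1ccccc1`, C10 bears the chlorine atom and two hydrogens as a chloromethyl group, and C8 is a methylene end on C7, which keeps the phenyl ring. The new double bonds in the chain are drawn with C7 and C3 cis across C1-C6, and with C6 and C10 cis across C3-C5. Electronic energies in the gas phase, barriers from the reactant at its lowest located minimum; both levels on geometries from B3LYP-D3(BJ)/def2-SVP. From B3LYP-D3(BJ)/def2-SVP to B3LYP-D3(BJ)/def2-TZVP this step's barrier goes from 24.3 kcal/mol to 26.0 kcal/mol: by +1.7 kcal/mol. Eight of ten of the 210 steps of its class computed alike show a move between +1.7 kcal/mol and +2.8 kcal/mol, with a median of +2.2 kcal/mol: this step lies at the lower edge of that span. The barrier at B3LYP-D3(BJ)/def2-SVP with the class's median added came within 0.6 kcal/mol of the barrier at B3LYP-D3(BJ)/def2-TZVP in eight of ten or more of these steps: allow for as much on a next step of the class. On this step itself 24.3 kcal/mol with the median added gives 26.5 kcal/mol, 0.5 kcal/mol from the 26.0 kcal/mol at B3LYP-D3(BJ)/def2-TZVP: within that allowance; without the median added the miss is 1.7 kcal/mol; this step is itself among the 210 steps counted.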